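I start with the bonds in `CCS[C:6]([N-:8][N+:3]#[C:1]C)=[O:7]>>CCS[c:6]1[n:8][n:3][c:1](C)[o:7]1`: C1-O7 has to form, and nothing has to break. C6-O7 drops to a single bond. N8-C6 rises to a double bond. C1-N3 is drawn triple on the left and double in the ring on the right.

The step drawn here, read from left to right, is a ring closure of an N-acyl nitrile imine to a 1,3,4-oxadiazole.

The drawn product holds a five-membered ring. What sits on the reacting atoms? A methyl group stands on C1. An ethylthio group stands on C6. N3 is drawn with a plus and N8 with a minus. O7 and C1 are linked through C6, N8 and N3, so a ring closes.

The bond orders are of Wiberg's kind, in the IAO basis and the charges are IAO charges, at B3LYP-D3(BJ)/def2-SVP. I have four questions now. How long is the new bond at the saddle point? How far has it come? What happens to the charge on its two atoms? How high is the climb?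

I take the geometry now. The optimised saddle point has a C1-O7 distance of 2.28 Å at the transition state. The finished ring has a C1-O7 distance of 1.37 Å at the product end of the path. Bonding across that gap comes to a bond order of 0.21 for C1-O7 at the transition state. C1-O7 has covered 17% of the way to its product bond order. I turn to the remaining bonds. The same structure shows a bond order of 1.22 for N8-C6, a bond order of 2.25 for C1-N3 and a bond order of 1.59 for C6-O7. I can place the structure on the path now. The saddle point is early. I also want the shape of the path. Along the path the bonds change in one stage.

Next I check the two atoms of the new bond. The reactant has C1 with a charge of 0.11 e at the reactant end of the path, and O7 with a charge of -0.47 e. The saddle point has C1 with a charge of 0.19 e at the transition state, and O7 with a charge of -0.46 e.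

Now the climb. What follows is electronic energy at ωB97M-V/def2-TZVP on geometries from B3LYP-D3(BJ)/def2-SVP in the gas phase wherever nothing else is named, with each barrier counted from the minimum at the reactant end of the path. For this ring closure I get a barrier in electronic energy above the minimum at the reactant end of the path at ωB97M-V/def2-TZVP//B3LYP-D3(BJ)/def2-SVP in the gas phase that comes to 5.1 kcal/mol. Where does the step end? The path closes with a -36.6 kcal/mol reaction energy in electronic energy between the minima at the two ends of the path at ωB97M-V/def2-TZVP//B3LYP-D3(BJ)/def2-SVP in the gas phase.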